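The question: which bonds change in the step `C[C:4](=[NH:8])[O:9][CH2:2]/[CH:5]=[CH:7]/c1ccc(Cl)cc1>>C[C:4]([NH:8][C@@H:7](c1ccc(Cl)cc1)[CH:5]=[CH2:2])=[O:9]`, and how does the energy run along the path?

C2 is a methylene carbon that carries O9, and its neighbour C5 is joined by a double bond to C7. C7 bears a hydrogen and the para-chlorophenyl group. O9 sits on C4, which also carries a methyl group and a double bond to N8, and N8 bears one hydrogen. N8-C7 forms and O9-C2 breaks. N8-C4 drops to a single bond and C4-O9 rises to a double bond. C5-C7 drops to a single bond and C2-C5 rises to a double bond. As drawn, from left to right, this step is a [3,3]-sigmatropic rearrangement of an allylic imidate to an amide (the Overman type). The reacting atoms form a ring of six atoms at the transition state, in the chair shape.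

From the structures one would expect a strongly exothermic step, since a carbon-nitrogen double bond and a carbon-oxygen single bond would give way to a carbonyl and an amide carbon-nitrogen bond. The forecaster concluded that the transition state should lie early. The forecaster reasoned that the forming carbonyl would stabilise the fragmenting side. It reasoned that the aryl group should stabilise cationic character at C7. O9-C2 should therefore break ahead of the formation of N8-C7. A single stage with no hidden intermediate was expected. The forecaster inferred a value for the barrier from the moderately elevated temperatures it assumed for such rearrangements.

The path itself comes next. Here the level is B3LYP-D3(BJ)/def2-SVP in the gas phase, energies are told in electronic energy and a barrier is measured from the minimum at the reactant end of the path, save where something else is named. By bond order is meant the Wiberg bond order in the IAO basis, by charge the IAO charge. The two bonds to look at are N8-C7 and O9-C2. At 1% of the stretch of the path in which the bonds change, the electronic energy at B3LYP-D3(BJ)/def2-SVP in the gas phase is 21.9 kcal/mol above the minimum at the reactant end of the path, with N8-C7 at 2.48 Å (bond order 0.04), O9-C2 at 1.51 Å (0.85).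

Where does the transition state lie? The transition state is reached at 44% of the stretch of the path in which the bonds change. How high does it stand? The calculation gives a barrier of 41.5 kcal/mol above the minimum at the reactant end of the path, in electronic energy at ωB97M-V/def2-TZVP//B3LYP-D3(BJ)/def2-SVP in the gas phase. The path's own value is a barrier of 37.1 kcal/mol above the minimum at the reactant end of the path, in electronic energy at B3LYP-D3(BJ)/def2-SVP in the gas phase. The blind forecast of 26.0 kcal/mol for the barrier in electronic energy above the minimum at the reactant end of the path at B3LYP-D3(BJ)/def2-SVP in the gas phase turned out 11.1 kcal/mol too low. On the degree of bond change at this point, the blind forecast that the transition state would be early does not hold: the two forming and breaking bonds have made 47% of their change in bond order at the transition state, on average: by that measure (under 40% early, over 60% late) it is central; where it lies on the way, in per cent of the stretch, is another measure.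

Do O9-C2 and N8-C7 change together or one after the other? O9-C2 reaches half of its change at 37% of the stretch of the path in which the bonds change, and N8-C7 reaches half of its change at 57% of that stretch. At the transition state, O9-C2 is further along than N8-C7. For the sequence of the two bonds, the blind forecast that O9-C2 would change before N8-C7 along the path has the numbers leaning in its favour: they put O9-C2 ahead, though not by enough on every measure for a firm call. The forecast that the path would run in one stage holds: along the path the bonds change in one stage.

The same two bonds, N8-C7 and O9-C2, come up once more. At 97% of the stretch of the path in which the bonds change, the electronic energy at B3LYP-D3(BJ)/def2-SVP in the gas phase is 14.3 kcal/mol above the minimum at the reactant end of the path, with N8-C7 at 1.60 Å (bond order 0.88), O9-C2 at 2.41 Å (0.04). The point at 97% of that stretch is not the path's end: its energy stands 25.5 kcal/mol above the minimum at the product end of the path. The step has a -11.2 kcal/mol reaction energy between the minima at the two ends of the path, in electronic energy at B3LYP-D3(BJ)/def2-SVP in the gas phase.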